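`CC(=O)[C:3](C)=[N+:8]=[N-:4].Cl[C:1]#[CH:9]>>CC(=O)[C@@:3]1(C)[N:8]=[N:4][C:1](Cl)=[CH:9]1`

`CC(=O)[C:3](C)=[N+:8]=[N-:4].N#C[C:1]#[CH:9]>>CC(=O)[C@@:3]1(C)[N:8]=[N:4][C:1](C#N)=[CH:9]1`

As drawn, from left to right, either reaction is a 1,3-dipolar cycloaddition of a diazo compound to an alkyne.

The single change between the two structures is the group on C1: a chlorine atom in the chloro member, a cyano group, bonded through its carbon, in the cyano member. This group sits directly on a reacting atom. The diazo compound is the same in both members: C3 carries a methyl group and an acetyl group and is doubly bonded to N8, which is doubly bonded to the terminal atom N4, with a formal positive charge on N8 and a formal negative charge on N4. The partner in each member is an alkyne in which C1 is triply bonded to C9, and C9 carries a hydrogen atom. Two bonds form, C3-C9 and N4-C1, and no bond is drawn as breaking. C3-N8 drops to a single bond, and C9-C1 is double in the product. Each product is a neutral five-membered ring of C3, N8, N4, C1 and C9, with a double bond between N8 and N4. In this ring C3 is a saturated carbon that retains its methyl and acetyl groups, and C1 retains the chlorine atom or the cyano group.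

One set of geometries, from B3LYP-D3(BJ)/def2-SVP, serves both levels; both members' barriers are counted from the separated molecules; a gap is called only where it is larger than 1.0 kcal/mol; all barriers here are electronic energies in the gas phase. For the chloro member the barrier at M06-2X/def2-TZVP is 18.3 kcal/mol, for the cyano member it is 14.2 kcal/mol; the cyano member's is the lower by 4.1 kcal/mol. At ωB97M-V/def2-TZVP, the chloro member has a barrier of 16.3 kcal/mol and the cyano member one of 12.6 kcal/mol: the two lie 3.7 kcal/mol apart, and the cyano member has the lower barrier. Set against M06-2X/def2-TZVP, ωB97M-V/def2-TZVP moves the chloro member's barrier by -2.0 kcal/mol and the cyano member's by -1.6 kcal/mol; taken as the cyano member's barrier less the chloro member's, the gap is -4.1 kcal/mol at M06-2X/def2-TZVP and -3.7 kcal/mol at ωB97M-V/def2-TZVP, a move of 0.4 kcal/mol. Across 412 counted pairs of 386 reactions in this class, barriers move by 1.7 kcal/mol in the median, gaps by 0.2 kcal/mol, each taken without its sign; in eight of ten pairs the gap moves by 0.5 kcal/mol at most; among the 314 pairs with a called gap at M06-2X/def2-TZVP the order is the same at ωB97M-V/def2-TZVP for 297, the other way round for none and too close to call for 17; this pair is one of those counted. If a further pair of this class is in question, carry the gap over from M06-2X/def2-TZVP to ωB97M-V/def2-TZVP unchanged and allow 0.5 kcal/mol, which covers eight cases of ten; a single barrier is another matter: its median move, 1.7 kcal/mol, is at least twice the gap's, 0.2 kcal/mol; how true either level is lies outside these numbers. Worked on this pair: a move of 0.4 kcal/mol, within the allowance of 0.5 kcal/mol; the cyano member has the lower barrier at M06-2X/def2-TZVP and at ωB97M-V/def2-TZVP alike: the order holds.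

How often such an estimate holds was counted on some computed cases of the class; for further cases it may hold less often.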